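`CCO/[C:9]([C:8](CC)=[O:2])=[C:5](\C)[O:4][C:1](C)=O>>CCO/[C:9](=[C:8](\CC)[O:2][C:1](C)=O)[C:5](C)=[O:4]`

`CC[C:8](=[O:2])/[C:9](C(F)F)=[C:5](/C)[O:4][C:1](C)=O>>CC/[C:8]([O:2][C:1](C)=O)=[C:9](\C(F)F)[C:5](C)=[O:4]`

Each of the two reactions drawn here, read from left to right, is a 1,5-shift of an acyl group between the two oxygens of an enol ester of a 1,3-dicarbonyl compound.

Same frame in the ethoxy member and the difluoromethyl member: a chain of five atoms, O2, C8, C9, C5, O4. In each reactant C8 is a ketone carbon, carrying an ethyl group and double-bonded to O2. C5 carries a methyl group and O4, and has its double bond to C9. O4 holds the acetyl group, with C1 as its carbonyl carbon. The change, for both: O2-C1 forms and O4-C1 breaks, which hands the acetyl group from O4 over to O2. Along the chain, C8-C9 rises to a double bond, C9-C5 drops to a single bond, C5-O4 rises to a double bond and O2-C8 drops to a single bond. The one group that differs sits on C9: ethoxy, attached through its oxygen, in the ethoxy member; difluoromethyl, attached through its carbon, in the difluoromethyl member. C9 is the middle atom of the chain, two bonds from O2 and from O4. It neither gains nor loses a bond to any atom. Each product is again an enol ester: C5 is now a methyl ketone carbon, and C8 carries the ethyl group and the acetylated O2.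

All barriers here are electronic energies in the gas phase; no lower barrier is named where the two lie within 1.0 kcal/mol; no structure is optimised anew for either level: the geometries are those of B3LYP-D3(BJ)/def2-SVP; the zero of both barriers is the reactant at its lowest located minimum.

At B3LYP-D3(BJ)/def2-SVP one finds a barrier of 14.0 kcal/mol for the ethoxy member and of 11.2 kcal/mol for the difluoromethyl member: the difluoromethyl member has the lower barrier, by 2.8 kcal/mol.

For the ethoxy member the barrier at B3LYP-D3(BJ)/def2-TZVP is 14.7 kcal/mol, for the difluoromethyl member it is 11.1 kcal/mol, a gap of 3.6 kcal/mol with the difluoromethyl member as the lower.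

Set against B3LYP-D3(BJ)/def2-SVP, B3LYP-D3(BJ)/def2-TZVP moves the ethoxy member's barrier by +0.7 kcal/mol and the difluoromethyl member's by -0.1 kcal/mol; the gap, the difluoromethyl member's barrier less the ethoxy member's, goes from -2.8 kcal/mol to -3.6 kcal/mol: a move of 0.8 kcal/mol.

Among 311 counted pairs that 235 reactions of the class form, the sizes of the moves have these medians: 0.3 kcal/mol for a barrier, 0.3 kcal/mol for a gap; for eight of ten gaps the move is 0.7 kcal/mol or less; of the 175 pairs whose gap is called at B3LYP-D3(BJ)/def2-SVP, the order at B3LYP-D3(BJ)/def2-TZVP is the same in 144, the reverse in none and too close to call in 31; this pair is among those counted.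

If a further pair of this class is in question, the estimate of the gap at B3LYP-D3(BJ)/def2-TZVP is the gap at B3LYP-D3(BJ)/def2-SVP, to within 0.7 kcal/mol in eight cases of ten; a single barrier moves no further here than a gap: 0.3 kcal/mol in the median against 0.3 kcal/mol; these numbers leave aside how near either level comes to the truth.

For this pair the gap's move is 0.8 kcal/mol: beyond the 0.7 kcal/mol that covers eight cases of ten; the difluoromethyl member has the lower barrier at B3LYP-D3(BJ)/def2-SVP and at B3LYP-D3(BJ)/def2-TZVP alike: the order holds.

How often such an estimate holds was counted on some computed cases of the class; for further cases it may hold less often.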